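The bonds to be made and broken carry their atom labels in the reaction `c1ccc([CH:3]=[N+:7]=[N-:5])cc1.CC(=O)[C:4]#[CH:1]>>CC(=O)[C:4]1=[CH:1][N:5]=[N:7][C@@H:3]1c1ccccc1`. The step drawn here, read from left to right, is a 1,3-dipolar cycloaddition of a diazo compound to an alkyne. Two bonds form, C3-C4 and N5-C1, and none breaks outright. C3-N7, a double bond in the diazo compound, drops to a single bond. C4-C1, the triple bond of the alkyne, drops to a double bond. The diazo compound is phenyldiazomethane, `[N-:5]=[N+:7]=[CH:3]c1ccccc1`. Its carbon C3 bears a phenyl group and one hydrogen and is double-bonded to N7. N7 carries the formal positive charge and is also double-bonded to N5, the end of the chain, which carries the formal negative charge. The alkyne is `[CH:1]#[C:4]C(C)=O`. Its carbon C1 is a terminal alkyne carbon bearing one hydrogen, and C4 bears the acetyl group, whose carbonyl carbon is attached directly to the triple bond. The labels pair the ends of the two partners in one way: the diazo carbon C3 bonds to the acetyl-bearing C4, and the end nitrogen N5 bonds to the hydrogen-bearing C1. The product `CC(=O)[C:4]1=[CH:1][N:5]=[N:7][C@@H:3]1c1ccccc1` holds a new five-membered ring of C3, C4, C1, N5 and N7. In it C3 is a stereocentre, drawn with one configuration, bearing the phenyl group and its hydrogen; C4 keeps the acetyl group, C1 keeps its hydrogen, and the formal charges are gone. Gas phase, electronic energies, barriers from the separated molecules; the geometries come from B3LYP-D3(BJ)/def2-SVP. At B3LYP-D3(BJ)/def2-SVP this step's barrier is 6.0 kcal/mol, at B3LYP-D3(BJ)/def2-TZVP 8.5 kcal/mol: a move by +2.5 kcal/mol. The 226 steps of its class computed alike show +2.8 kcal/mol in the median for that change, eight of ten between +1.8 kcal/mol and +4.6 kcal/mol: this step lies inside that span. For a next step of this class computed alike: add the class's median to the barrier at B3LYP-D3(BJ)/def2-SVP and allow for 1.8 kcal/mol: so near the sum came to the barrier at B3LYP-D3(BJ)/def2-TZVP in eight of ten or more of these steps. For this step too the sum came within the allowance: 8.8 kcal/mol, 0.3 kcal/mol from its barrier at B3LYP-D3(BJ)/def2-TZVP.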